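`CC[N:2]=[N+:7]=[N-:8].COCC[C:6]#[CH:4]>>CC[n:2]1[n:7][n:8][cH:4][c:6]1CCOC`

`C[N:2]=[N+:7]=[N-:8].COCC[C:6]#[CH:4]>>COCC[c:6]1[n:2](C)[n:7][n:8][cH:4]1`

The two reactions drawn here belong to one class: read from left to right, each is a 1,3-dipolar cycloaddition of an azide to an alkyne.

Single change between the two drawings: the ethyl member has an ethyl group on N2 of the azide, and the methyl member has a methyl group on that atom. Everything else is identical. Each azide is a chain of three nitrogens, N2, N7 and N8, with the alkyl group on the end atom N2, a positive formal charge on the central N7 and a negative formal charge on the other end, N8. The partner in both reactions is one terminal alkyne: C6 and C4 are joined by the triple bond, C4 carries a hydrogen, and C6 carries a two-carbon chain ending in a methyl ether. Two bonds form, N2-C6 and N8-C4, and no bond breaks outright as drawn. N2-N7, N7-N8 and C6-C4 all stay in place as bonds of the new ring. The changed group is directly on a reacting atom: N2 gains the bond to C6 and keeps its alkyl group. Each product is a triazole, a five-membered ring made of N2, N7, N8, C4 and C6, with the alkyl group and the ether chain on neighbouring ring atoms.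

Both members' barriers are counted from the separated molecules; gaps of 1.0 kcal/mol or less are left uncalled; the energies at both levels rest on the geometries optimised at B3LYP-D3(BJ)/def2-SVP; the numbers compared are electronic energies in the gas phase.

At M06-2X/def2-TZVP one finds a barrier of 23.3 kcal/mol for the ethyl member and of 24.7 kcal/mol for the methyl member: the ethyl member has the lower one, by 1.4 kcal/mol.

For the ethyl member the barrier at ωB97M-V/def2-TZVP is 20.7 kcal/mol, for the methyl member it is 22.3 kcal/mol; between the two lies a gap of 1.6 kcal/mol, the ethyl member being the lower.

Going from M06-2X/def2-TZVP to ωB97M-V/def2-TZVP, the barrier of the ethyl member moves by -2.6 kcal/mol, that of the methyl member by -2.4 kcal/mol; the gap, the methyl member's barrier less the ethyl member's, goes from +1.4 kcal/mol to +1.6 kcal/mol: a move of 0.2 kcal/mol.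

Among 420 counted pairs that 327 reactions of the class form, the median size of a barrier's move is 2.6 kcal/mol, that of a gap's move 0.1 kcal/mol; 0.3 kcal/mol or less holds for eight of ten gaps; among the 229 pairs with a called gap at M06-2X/def2-TZVP the order is the same at ωB97M-V/def2-TZVP for 217, the other way round for none and too close to call for 12; the count holds this pair too.

When a further pair of the class is taken up, the gap at M06-2X/def2-TZVP carries over to ωB97M-V/def2-TZVP as it is, within 0.3 kcal/mol in eight cases of ten; against a gap's 0.1 kcal/mol, a barrier's own median move is 2.6 kcal/mol: twice as much or more; these numbers leave aside how near either level comes to the truth.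

This pair's own move of the gap, 0.2 kcal/mol, lies within the 0.3 kcal/mol of eight in ten; the order of the two holds, with the ethyl member the lower at M06-2X/def2-TZVP as at ωB97M-V/def2-TZVP.

How often such an estimate holds was counted on some computed cases of the class; for further cases it may hold less often.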